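I start with the structures. I have two ketenes, `C[C:9](=[O:7])[C:2](=[C:5]=[O:6])c1ncco1` and `C[C:9](=[O:7])[C:2](=[C:5]=[O:6])C1OCCO1`, and each meets cyclobutanone, `[O:1]=[C:10]1CCC1`. In both ketenes, C2 stands between the ketene carbon C5 and the carbonyl carbon C9. C2 carries the group that varies. The oxazol-2-yl group joins it through a ring carbon flanked by nitrogen and oxygen. The other group joins it through a ring carbon flanked by oxygen on both sides. Two bonds form: C5-O1 and O7-C10. A ring closes through them. C2 forms neither bond. The varied group therefore sits next to C5, an atom that gains a bond, and one atom away from neither forming bond's other end.

The forecaster pictured the oxazol-2-yl ring as a flat pi acceptor that would pull electron density from C2 and C5. It reasoned that C5 should then be more electrophilic toward O1. It argued that the ring should also delocalize the negative charge building on the ketene fragment. The forecaster thought the acetal group would give only weak inductive help. The forecaster expected the oxazol-2-yl member to have the lower barrier. It guessed a figure for the gap between the two.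

Energies are given in electronic energy at ωB97M-V/def2-TZVP//B3LYP-D3(BJ)/def2-SVP in the gas phase, unless something else is named, and a barrier is counted from the separated molecules. First the direction: the blind forecast that the oxazol-2-yl member would have the lower barrier holds: the barrier in electronic energy above the separated molecules at ωB97M-V/def2-TZVP//B3LYP-D3(BJ)/def2-SVP in the gas phase for the 1,3-dioxolan-2-yl member, 5.7 kcal/mol, is higher than that for the oxazol-2-yl member, 3.8 kcal/mol. Between the two members, the barrier in electronic energy above the separated molecules at ωB97M-V/def2-TZVP//B3LYP-D3(BJ)/def2-SVP in the gas phase of the 1,3-dioxolan-2-yl member lies 1.9 kcal/mol above that of the oxazol-2-yl member. Now the size of that gap: the blind forecast of 2.0 kcal/mol for the gap by which the oxazol-2-yl member would lie below the other, both barriers taken in electronic energy above the separated molecules at ωB97M-V/def2-TZVP//B3LYP-D3(BJ)/def2-SVP in the gas phase, came out 0.1 kcal/mol too large, which counts as a hit.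

I turn to the transition states. By bond order is meant the Wiberg bond order in the IAO basis, by charge the IAO charge, at B3LYP-D3(BJ)/def2-SVP. The transition state is early in both members. The group stands next to C5. My next question is about C5-O1 and O7-C10. At the transition state of the oxazol-2-yl member, C5-O1 is further along than O7-C10. How evenly do the two bonds change? The synchronicity at the transition state of the oxazol-2-yl member, 0.51, is smaller than that at the transition state of the 1,3-dioxolan-2-yl member, 0.71. I check the reacting atoms as well: the two members are about the same in the mean share of their change in bond order that the two forming bonds have made, the charge on O7, the charge on C5, the charge on C10 and the charge on O1, all at the transition state.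

Where does the step end? The reaction energy in electronic energy between the separate, relaxed molecules of the two sides at ωB97M-V/def2-TZVP//B3LYP-D3(BJ)/def2-SVP in the gas phase for the oxazol-2-yl member, -28.9 kcal/mol, and that for the 1,3-dioxolan-2-yl member, -29.8 kcal/mol, are about the same. I take one more look at the barriers. The barrier in electronic energy above the separated molecules at B3LYP-D3(BJ)/def2-SVP in the gas phase for the 1,3-dioxolan-2-yl member, 0.5 kcal/mol, is higher than that for the oxazol-2-yl member, -0.7 kcal/mol.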